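Which bonds have to be made and broken in `CO[B:2](OC)[CH2:9][C:7]#[CH:1].[CH2:6]=[O:3]>>CO[B:2](OC)[O:3][CH2:6][CH:1]=[C:7]=[CH2:9]`?

As drawn, from left to right, this step is a propargylboration of an aldehyde, in which the far end of the triple bond takes the carbonyl carbon over a ring of six.

C1-C6 and B2-O3 are the two bonds to make, and C9-B2 is the one to break. Start on the left with the boron compound: B2 carries two methoxy groups and the methylene carbon C9, and C9 is joined to C7, one end of a carbon-carbon triple bond whose other end, C1, bears one hydrogen. Its partner is formaldehyde, in which C6 carries two hydrogens and a double bond to O3. On the right stands one molecule, a borate ester with an allene in its chain. B2 passes from C9 to O3 and carries three oxygens, two of them in the methoxy groups. O3-C6 drops to a single bond, and O3 links B2 to C6. C6 is a methylene carbon between O3 and C1, and C1 bears one hydrogen. C1-C7, a triple bond on the left, is drawn double on the right. C7-C9 rises to a double bond, and C7 stands between two double bonds. C9, parted from boron, closes the chain as a methylene end with two hydrogens.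

By reaction energy is meant the difference between the separate, relaxed molecules of the two sides; the comparison is of electronic energies in the gas phase; both levels are run on one set of geometries, from B3LYP-D3(BJ)/def2-SVP. For this step the calculation gives a reaction energy of -49.7 kcal/mol at B3LYP/def2-SVP and of -53.0 kcal/mol at B3LYP-D3(BJ)/def2-SVP; the shift is -3.3 kcal/mol. Over 34 counted steps of this class, the median shift is -5.1 kcal/mol, with eight of ten between -6.5 kcal/mol and -4.4 kcal/mol; this step, one of those counted, lies over that span. Given a further step of the class, its reaction energy at B3LYP/def2-SVP less 5.1 kcal/mol stands for the one at B3LYP-D3(BJ)/def2-SVP, give or take 1.4 kcal/mol, as far as that span reaches from the median; it is the shift's spread that the margin measures: how near either level comes to the true value is another matter. Worked on this step, -49.7 kcal/mol less 5.1 kcal/mol makes -54.8 kcal/mol; the calculation at B3LYP-D3(BJ)/def2-SVP has -53.0 kcal/mol; the two values lie 1.8 kcal/mol apart, outside the margin.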